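What is bonded to what on each side of this arrow, atom by atom?

Begin with the groups on the reacting atoms in the drawing: `O=[c:1]1[o:5][n:4][c:2](-[c:3]2ccccc2C(F)(F)F)[o:9]1>>O=[C:1]=[O:5].FC(F)(F)c1cccc[c:3]1[N:4]=[C:2]=[O:9]`. The step drawn here, read from left to right, is a loss of carbon dioxide from a dioxazolone to an isocyanate (the Lossen type).

The reactant, `O=[c:1]1[o:5][n:4][c:2](-[c:3]2ccccc2C(F)(F)F)[o:9]1`, contains a five-membered ring made of C1, O5, N4, C2 and O9. C1 carries a carbonyl oxygen outside the ring and is bonded to both ring oxygens, O5 and O9. O5 is bonded to N4, and N4 is bonded to C2. C2 carries a benzene ring through C3, and the ring carbon next to C3 bears the trifluoromethyl group. No atom carries a formal charge on either side of the arrow.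

The right side holds two molecules. The small one, `O=[C:1]=[O:5]`, is carbon dioxide, made of C1, O5 and the carbonyl oxygen of the reactant. The other, `[O:9]=[C:2]=[N:4][c:3]1ccccc1C(F)(F)F`, is the isocyanate, in which the benzene ring is attached through C3 to N4, and a chain runs on from N4 through C2 to O9.

Now compare the two sides bond by bond. One new bond stands on the product side: C3-N4, which joins the benzene ring directly to nitrogen. Three bonds are gone: C3-C2, N4-O5 and C1-O9. C3 leaves its partner C2 and passes to N4. O5-C1 rises to a double bond, and C2-O9 rises to a double bond.

Electronic energies in the gas phase are used throughout; each reaction energy is taken between the separate, relaxed molecules of the two sides; both levels are run on one set of geometries, from B3LYP-D3(BJ)/def2-SVP. At B3LYP-D3(BJ)/def2-SVP this step's reaction energy is -46.4 kcal/mol; at B3LYP-D3(BJ)/def2-TZVP it is -50.0 kcal/mol, a shift of -3.6 kcal/mol. Over 256 counted steps of this class, the median shift is -3.9 kcal/mol and eight of ten fall between -4.5 kcal/mol and -3.5 kcal/mol; among those counted, this step lies inside that span. With a further step of this class in hand, the class's rule gives that step's reaction energy at B3LYP-D3(BJ)/def2-TZVP as the one at B3LYP-D3(BJ)/def2-SVP less 3.9 kcal/mol; 0.6 kcal/mol is the margin, as far as that span reaches from the median; that margin is on the change of level alone. Applied to this step, the rule turns -46.4 kcal/mol into -50.3 kcal/mol (less 3.9 kcal/mol), where B3LYP-D3(BJ)/def2-TZVP gives -50.0 kcal/mol, a gap of 0.3 kcal/mol, inside the margin.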